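How high is the pass between these two molecules and the fused bicycle they become? Let us write the step on the board: `[CH:6]#[N+:8][NH-:1].CC(=O)OC[C:4]1=[CH:3]CCCC1>>CC(=O)OC[C@:4]12CCCC[C@H:3]1[CH:6]=[N:8][NH:1]2`. The step drawn here, read from left to right, is a 1,3-dipolar cycloaddition of a nitrile imine to an alkene. Partner A is `[CH:6]#[N+:8][NH-:1]`, which bears N1, C6 and N8, and partner B is `CC(=O)OC[C:4]1=[CH:3]CCCC1`, which bears C3 and C4.

Start with partner A. N8 stands between C6 and N1, and C6 and N1 each carry one hydrogen. Partner B has a ring of six atoms with a double bond between C3 and C4. C3 carries one hydrogen, and C4 carries a methylene bearing the ester group. Two bonds form, C6-C3 and N1-C4, while C3-C4 drops to a single bond and C6-N8 drops from a triple to a double bond. So C4 has a side chain and C3 a hydrogen: how does each new bond stand at the saddle point?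

At that saddle point the reacting atoms form a ring of five atoms: C6, N8, N1, C4 and C3. For the bonds, the bond orders are of Wiberg's kind, in the IAO basis and the charges are IAO charges, at B3LYP-D3(BJ)/def2-SVP. The optimised structure has C6-C3 at 2.27 Å and N1-C4 at 2.37 Å at the transition state. How far has each new bond come? C6-C3 stands at 30% of its change in bond order, and N1-C4 stands at 24% of its change in bond order. And the old bonds? The same structure shows a bond order of 2.11 for C6-N8, a bond order of 1.58 for C3-C4 and a bond order of 1.47 for N8-N1. Where does that place the saddle point between the two ends? This is an early transition state, and along the path the bonds change in one stage.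

Which filled orbital meets which empty one across the narrower gap? We look at both pairings: the gap from the HOMO of partner B to the LUMO of partner A at B3LYP-D3(BJ)/def2-SVP, 5.8 eV, is smaller than the gap from the HOMO of partner A to the LUMO of partner B at B3LYP-D3(BJ)/def2-SVP, 6.8 eV.

Now we turn to energies. Unless something else is named, an energy here is an electronic energy with zero-point energy at ωB97M-V/def2-TZVP on geometries from B3LYP-D3(BJ)/def2-SVP in the gas phase and a barrier is counted from the separated molecules. What does it cost to bend each partner into its saddle-point shape? The electronic distortion energy of partner B at B3LYP-D3(BJ)/def2-SVP in the gas phase, 8.3 kcal/mol, is smaller than that of partner A, 13.9 kcal/mol. What do the two partners win back from each other? The 13.9 kcal/mol of electronic energy to distort partner A, the 8.3 kcal/mol of electronic energy to distort partner B and the electronic interaction energy of -18.2 kcal/mol between them add up to the barrier of 4.0 kcal/mol in electronic energy above the separated molecules at B3LYP-D3(BJ)/def2-SVP in the gas phase.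

How high, then, is the pass? The calculation gives a barrier that comes to 10.8 kcal/mol above the separated molecules, in electronic energy with zero-point energy at ωB97M-V/def2-TZVP//B3LYP-D3(BJ)/def2-SVP in the gas phase. And where does the step end, once the ring has closed? It ends with a reaction energy of -61.9 kcal/mol between the separate, relaxed molecules of the two sides, in electronic energy with zero-point energy at ωB97M-V/def2-TZVP//B3LYP-D3(BJ)/def2-SVP in the gas phase.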